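`Cl[C:1]#[N+:2][O-:5].CS(=O)(=O)[C:3]#[N:6]`

Which of the bonds C1-N6, O5-C3, N2-O5, C1-N2 and N6-C3 have to be made, and which broken, in `Cl[C:1]#[N+:2][O-:5].CS(=O)(=O)[C:3]#[N:6]>>CS(=O)(=O)[c:3]1[o:5][n:2][c:1](Cl)[n:6]1`?

As drawn, from left to right, this step is a 1,3-dipolar cycloaddition of a nitrile oxide to a nitrile.

What are the two molecules? The first is the nitrile oxide. Its carbon C1 bears a chlorine atom and is triply bonded to N2. N2 carries a positive formal charge and is singly bonded to O5, which carries a negative formal charge. The ends of this unit are C1 and O5. The second is the nitrile, with C3 triply bonded to N6. C3 also bears a sulfonyl group, whose sulfur holds two doubly bonded oxygen atoms and a methyl group. N6 has no substituent.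

Which bonds are new? Two bonds form, C1-N6 and O5-C3. Each joins an end of the nitrile oxide to an end of the nitrile: C1 goes to the nitrogen, O5 to the carbon. As drawn, no bond breaks, and every atom of both reactants is present in the product.

What becomes of the bonds already there? C1-N2 and N6-C3 are triple bonds in the reactants and ring bonds in the product. N2-O5 is drawn as a single bond in the nitrile oxide and stands in the product's ring.

What shape does the saddle point have? There the reacting atoms form a ring of five atoms.

What is new in the product? It has a five-membered ring running O5, N2, C1, N6, C3. C1 bears the chlorine, C3 bears the sulfonyl group, and the formal charges are gone.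

Barriers from the separated molecules, in electronic energy, in the gas phase, on geometries optimised at B3LYP-D3(BJ)/def2-SVP.

At M06-2X/def2-TZVP this step's barrier is 10.1 kcal/mol, at ωB97M-V/def2-TZVP 7.0 kcal/mol: a move by -3.1 kcal/mol.

Over 32 steps of the class, computed alike, that change has a median of -2.9 kcal/mol; its middle eight tenths run from -3.2 kcal/mol to -2.4 kcal/mol: this step lies inside that span.

For a next step of this class computed alike: add the class's median to the barrier at M06-2X/def2-TZVP and allow for 0.5 kcal/mol: in eight of ten or more of these steps the sum lay that near the barrier at ωB97M-V/def2-TZVP.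

For this step too the sum came within the allowance: 7.2 kcal/mol, 0.2 kcal/mol from its barrier at ωB97M-V/def2-TZVP; taken as it is, the barrier at M06-2X/def2-TZVP misses that at ωB97M-V/def2-TZVP by 3.1 kcal/mol; this step is itself among the 32 steps counted.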